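In `C[C:9](=O)[O:3][CH2:8][CH:2](N)O>>C[C:9](=O)[CH:2](N)O.[O:3]=[CH2:8]`, what does it take to make C2-C9 and to break C2-C8 and C9-O3?

In this step a carbon-carbon bond forms, a carbon-carbon bond breaks, a carbon-oxygen bond breaks and a carbon-oxygen single bond becomes a double bond; the steps of its class, steps that start from one molecule, taken from two public data sets and computed anew, all share this pattern of bonds between the same elements. In the steps of one class the same bonds change and the same ones share an atom; the members have at most 10 non-hydrogen atoms.

Take the reactant along its chain. It is an acetate ester. C9 is the carbonyl carbon of the acetyl group: it bears a methyl group and a doubly bonded oxygen, and its third neighbour is the ester oxygen O3. O3 is joined to C8, a methylene carbon, and C8 is joined to C2. C2 has four different neighbours: C8, an amino group, a hydroxyl group and one hydrogen.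

Now the changes. C2-C8 breaks, and C2 gives up its link to the methylene carbon. C9-O3 breaks, and the acetyl group parts from the ester oxygen. C2-C9 forms, joining the acetyl carbon to the carbon that bears the amino and hydroxyl groups. C8-O3 rises to a double bond. At the saddle point the reacting atoms C2, C8, O3 and C9 form a ring of four atoms. Two molecules come out of the one: a ketone, in which C9 now stands between the methyl group and C2, and formaldehyde, made of C8, its two hydrogens and O3.

The two barriers are taken from the minimum at the reactant end of the path; one level serves throughout, B3LYP-D3(BJ)/def2-SVP, for geometries and harmonic frequencies too; free energies are for an ideal gas at 1 atm, 298.15 K; in this class one molecule passes through the saddle point. Zero-point energy, thermal enthalpy and entropy all change on the way up; the first two changes, and minus the temperature times the third, make the electronic barrier a free energy of activation. This step's barrier goes from 97.0 kcal/mol in electronic energy to 94.5 kcal/mol in free energy: by -2.5 kcal/mol. Among 101 steps of this class the correction runs from -4.7 kcal/mol to -1.3 kcal/mol in four cases of five, with -2.6 kcal/mol as its median; the step told here lies inside that range. On a further step of the class take 2.6 kcal/mol off the electronic barrier and keep a margin of 2.1 kcal/mol: that held in at least four of five counted steps. Applied here the rule yields 94.4 kcal/mol, the calculation 94.5 kcal/mol; that leaves 0.1 kcal/mol, which is inside the margin.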